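Which atoms of these two molecules join in this step, and what sits on them?

Let us take it slowly, starting from the drawing: `CO[c:2]1o[cH:1][cH:4][cH:8]1.NC(=O)[CH:7]=[CH2:9]>>CO[C@:2]12O[C@H:1]([CH:4]=[CH:8]1)[CH2:9][C@@H:7]2C(N)=O`. As drawn, from left to right, this step is a Diels-Alder reaction.

On the left stands a furan ring with a methoxy group on C2. C2 is also bonded to the ring oxygen and to C8, and it carries no hydrogen. C1, the other carbon beside the ring oxygen, carries one hydrogen, and C4 and C8 complete the ring between C1 and C2. The partner is acrylamide: C7 holds the carbamoyl group and one hydrogen, and C9 is the methylene end of the carbon-carbon double bond.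

On the right stands a single molecule. Two bonds are new: C2-C7 and C1-C9. C2-C8, C4-C1 and C7-C9 each drop to a single bond, and C8-C4 rises to a double bond. The product has a six-membered carbon ring running C2, C7, C9, C1, C4, C8, and the oxygen of the furan spans C1 and C2 as a bridge. C2 is now bonded to the methoxy oxygen, the bridging oxygen, C7 and C8.

Each reaction energy is taken between the separate, relaxed molecules of the two sides; all energies are electronic energies in the gas phase; only the level of the energy changes: the geometries are those of B3LYP-D3(BJ)/def2-SVP. This step's reaction energy is -17.0 kcal/mol at M06-2X/def2-TZVP and -20.9 kcal/mol at ωB97M-V/def2-TZVP; that is a shift of -3.9 kcal/mol. In this class, with 4,069 steps counted, the median shift is -2.7 kcal/mol, with eight of ten between -4.1 kcal/mol and -1.8 kcal/mol; among those counted, this step lies inside that span. For a further step in this class, its reaction energy at M06-2X/def2-TZVP less 2.7 kcal/mol stands for the one at ωB97M-V/def2-TZVP, give or take 1.4 kcal/mol, as far as that span reaches from the median; it is the shift's spread that the margin measures: how near either level comes to the true value is another matter. Worked on this step, -17.0 kcal/mol less 2.7 kcal/mol makes -19.7 kcal/mol; at ωB97M-V/def2-TZVP the calculation gives -20.9 kcal/mol, 1.2 kcal/mol away, inside the margin.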